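What could the forecaster see, and what was hidden from it? It saw the reactant `N[C:8](=[O:6])N[O:3][CH:7]=O`, the product `NC1(OC=O)NO1`, the list of bonds that change, and the method. It saw no number.

The structures alone say this. A formyl group sits on O3, and O3 is bonded to a nitrogen that is bonded to C8. C8 carries an amino group and a double bond to O6. In the product the formyl carbon C7 is attached to O6, and O3 is attached to C8, so a three-membered ring of C8, nitrogen and O3 has closed. C7-O3 breaks, C7-O6 forms, C8-O3 forms. The reacting atoms C8, O6, C7 and O3 form a ring of four atoms at the transition state.

How high should the climb be? The forecaster reasoned that the small ring with two heteroatoms would be costly to build. It reasoned that the carbonyl group at C8 would give up its conjugation with the neighbouring nitrogens. It thought that O6 would have to reach C7 along a poor line of attack while C8 would have to pyramidalise. In the forecaster's view nothing in the molecule would offset these costs. It therefore expected a climb above that of an ordinary acyl transfer.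

Where should the transition state lie? The forecaster assumed that the step would cost much energy overall, and it concluded that the transition state would look like the product. It expected C7-O3 to be stretched toward rupture and C8-O3 to be on the way to a ring bond.

What has to be known to test the geometry? The lengths of the changing bonds come before anything else. The calculation gives lengths of 1.85 Å for C8-O3 and 1.52 Å for C7-O6 and 2.03 Å for C7-O3 at the transition state. For reference, the path starts with C7-O3 at 1.36 Å at the reactant end of the path. It ends with C8-O3 at 1.38 Å at the product end of the path.

How far has each bond changed? A definition is needed here: by bond order is meant the Wiberg bond order in the IAO basis, by charge the IAO charge, at B3LYP-D3(BJ)/def2-SVP. By that measure C7-O3 stands at 72% of its change in bond order at the transition state, and C7-O6 stands at 66% of its change in bond order. For the ring bond, C8-O3 stands at 34% of its change in bond order. As for the sequence, along the path C7-O3 changes before C8-O3, and along the path C8-O3 lags behind C7-O6. Over the whole set, on average the three forming and breaking bonds stand at 57% of their change in bond order at the transition state. The calculation also finds that the path runs in one stage.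

Where does the charge go while the formyl group is in transit? The calculation puts O3 with a charge of -0.23 e at the reactant end of the path. At the saddle point it finds O3 with a charge of -0.47 e at the transition state.

Now the energies, which need a convention: the level is ωB97M-V/def2-TZVP//B3LYP-D3(BJ)/def2-SVP in the gas phase and the energies are given in electronic energy, unless something else is named; a barrier is counted from the minimum at the reactant end of the path. The calculation gives a barrier of 56.7 kcal/mol in electronic energy above the minimum at the reactant end of the path at ωB97M-V/def2-TZVP//B3LYP-D3(BJ)/def2-SVP in the gas phase. For the step from end to end it gives a reaction energy of 32.8 kcal/mol in electronic energy between the minima at the two ends of the path at ωB97M-V/def2-TZVP//B3LYP-D3(BJ)/def2-SVP in the gas phase.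

What became of each guess? On the climb, the blind forecast of 55.0 kcal/mol for the barrier in electronic energy above the minimum at the reactant end of the path at ωB97M-V/def2-TZVP//B3LYP-D3(BJ)/def2-SVP in the gas phase came out 1.7 kcal/mol too low, which counts as a hit. On the ring bond, the blind forecast of 1.90 Å for C8-O3 at the transition state came out 0.05 Å too long, which counts as a hit. On the bond that breaks, the forecast of 2.00 Å for C7-O3 came out 0.03 Å too short, which counts as a hit. On the place of the saddle point along the path, the blind forecast that the transition state would be late does not hold: the transition state is central.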